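Look first at what sits on the reacting atoms in `Brc1ccc([CH2:3][OH:4])cc1.C[N:6]=[CH2:2]>>Brc1ccc([CH:3]=[O:4])cc1.C[NH:6][CH3:2]`. C3 carries the hydroxyl group of O4 and H4, the hydrogen H3 and a benzene ring with a bromine atom para to it. C2 is the methylene end of the imine, and N6 bears a methyl group. The drawing then fixes the bookkeeping. H3-C3 breaks and O4-H4 breaks; H3-C2 forms and H4-N6 forms. C3-O4 rises to a double bond, and C2-N6 drops to a single bond. As drawn, from left to right, this step is an uncatalysed transfer of two hydrogens from an alcohol to an imine.

What does the drawing leave open? It says nothing of energy. How high does the saddle point stand, how much energy separates the two sides, and how much of each figure belongs to the level at which it is taken? A sceptic wants these questions answered one level at a time. The level is B3LYP-D3(BJ)/def2-SVP in the gas phase, the energies are given in electronic energy and a barrier is counted from the separated molecules, unless something else is named. The saddle point and the minima on both sides were optimised at B3LYP-D3(BJ)/def2-SVP, and each other level named here is a single point on those structures.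

What does the geometry's own level say? The calculation finds a barrier of 15.5 kcal/mol in electronic energy above the separated molecules at B3LYP-D3(BJ)/def2-SVP in the gas phase. Beside it stands a reaction energy of -12.9 kcal/mol in electronic energy between the separate, relaxed molecules of the two sides at B3LYP-D3(BJ)/def2-SVP in the gas phase.

Is the dispersion term part of that figure? Its removal leaves B3LYP/def2-SVP, which carries a barrier of 21.0 kcal/mol in electronic energy above the separated molecules at B3LYP/def2-SVP//B3LYP-D3(BJ)/def2-SVP in the gas phase. Beside it stands a reaction energy of -13.1 kcal/mol in electronic energy between the separate, relaxed molecules of the two sides at B3LYP/def2-SVP//B3LYP-D3(BJ)/def2-SVP in the gas phase. At B3LYP-D3(BJ)/def2-SVP, in electronic energy, the D3(BJ) dispersion term lowers the barrier, counted from the separated molecules, by 5.5 kcal/mol.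

What of the basis set alone? With the dispersion term kept, a change of basis set returns a barrier of 20.6 kcal/mol in electronic energy above the separated molecules at B3LYP-D3(BJ)/def2-TZVP//B3LYP-D3(BJ)/def2-SVP in the gas phase. The same structures also yield a reaction energy of -11.5 kcal/mol in electronic energy between the separate, relaxed molecules of the two sides at B3LYP-D3(BJ)/def2-TZVP//B3LYP-D3(BJ)/def2-SVP in the gas phase. In electronic energy in the gas phase, the change from B3LYP-D3(BJ)/def2-SVP to B3LYP-D3(BJ)/def2-TZVP//B3LYP-D3(BJ)/def2-SVP raises the barrier, counted from the separated molecules, by 5.1 kcal/mol.

Now one functional after another on this basis set, each asked the same two things. The first of them brings a barrier of 18.1 kcal/mol in electronic energy above the separated molecules at PBE0-D3(BJ)/def2-TZVP//B3LYP-D3(BJ)/def2-SVP in the gas phase. Alongside stands a reaction energy of -11.4 kcal/mol in electronic energy between the separate, relaxed molecules of the two sides at PBE0-D3(BJ)/def2-TZVP//B3LYP-D3(BJ)/def2-SVP in the gas phase. In electronic energy in the gas phase, the change from B3LYP-D3(BJ)/def2-SVP to PBE0-D3(BJ)/def2-TZVP//B3LYP-D3(BJ)/def2-SVP raises the barrier, counted from the separated molecules, by 2.6 kcal/mol.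

What does the next level give? This single point yields a barrier of 24.4 kcal/mol in electronic energy above the separated molecules at ωB97X-D/def2-TZVP//B3LYP-D3(BJ)/def2-SVP in the gas phase, paired with a reaction energy of -11.5 kcal/mol in electronic energy between the separate, relaxed molecules of the two sides at ωB97X-D/def2-TZVP//B3LYP-D3(BJ)/def2-SVP in the gas phase. In electronic energy in the gas phase, the change from B3LYP-D3(BJ)/def2-SVP to ωB97X-D/def2-TZVP//B3LYP-D3(BJ)/def2-SVP raises the barrier, counted from the separated molecules, by 8.9 kcal/mol.

A last level remains to be questioned. It delivers a barrier of 26.5 kcal/mol in electronic energy above the separated molecules at M06-2X/def2-TZVP//B3LYP-D3(BJ)/def2-SVP in the gas phase, paired with a reaction energy of -9.0 kcal/mol in electronic energy between the separate, relaxed molecules of the two sides at M06-2X/def2-TZVP//B3LYP-D3(BJ)/def2-SVP in the gas phase. In electronic energy in the gas phase, the change from B3LYP-D3(BJ)/def2-SVP to M06-2X/def2-TZVP//B3LYP-D3(BJ)/def2-SVP raises the barrier, counted from the separated molecules, by 11.0 kcal/mol.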